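What does the step `C/[CH:1]=[CH:7]\C.O=[N+]([O-])c1ccc([C:8](=[O:2])[O:3][OH:6])cc1>>C[C@@H:1]1[C@H:7](C)[O:6]1.O=[N+]([O-])c1ccc([C:8]([OH:2])=[O:3])cc1` do, how high is its barrier, and what does its transition state look like?

The forecaster pictured a single cyclic arrangement in which O6 would reach C1 and C7 at once. As drawn, from left to right, this step is an epoxidation of an alkene by a peracid (the Prilezhaev reaction). Partner A is `C/[CH:1]=[CH:7]\C`, which bears C1 and C7, and partner B is `[O:2]=[C:8]([O:3][OH:6])c1ccc([N+](=O)[O-])cc1`, which bears O2, O3, H6, O6 and C8.

As drawn, C1 and C7 are joined by a double bond, and each of them bears a methyl group. In partner B the peroxy group ends in O6, which carries H6, while O3 links O6 to C8. C8 also bears O2 as its carbonyl oxygen, and the ring carries a nitro group para to C8. The bonds C1-O6, C7-O6 and H6-O2 form, and O6-H6 and O6-O3 break. C1-C7 drops to a single bond, C8-O2 drops to a single bond, and O3-C8 rises to a double bond. O6 thus leaves partner B and ends up bridging C1 and C7. One product is a three-membered ring of two carbons and one oxygen, and the other is the carboxylic acid that still bears the nitro group.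

The forecaster reasoned that the two methyl groups would raise the energy of the orbital of partner A that donates into the weak oxygen-oxygen bond, and that this should lower the barrier. The nitro group was thought to pull electron density from the carbonyl and peroxy oxygens. That pull should make O6-O3 more willing to break and should lower the barrier again. The forecaster reasoned that the shift of H6 to O2 would keep the departing oxygen electron-rich as the peroxide bond lengthened. The forecaster reasoned from the symmetry of partner A that the two forming carbon-oxygen bonds would be close in length. It expected them to be still long and only partly formed at the transition state. It expected O6-O3 to be appreciably stretched at that point. The forecaster concluded from this mix of advanced and beginning bonds that the transition state would be central. The forecaster reasoned that the barrier above the complex of the partners would carry the loss of residual motion on tightening into the cyclic arrangement.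

Now the calculation, starting with the geometry. The optimised transition state has C7-O6 measuring 2.13 Å at the transition state. The forecast of 2.05 Å for C7-O6 came out 0.08 Å too short, which counts as a hit. C1-O6 at the transition state, 2.14 Å, and C7-O6, 2.13 Å, are about the same. The finished ring carries C1-O6 measuring 1.44 Å at the product end of the path and C7-O6 measuring 1.44 Å.

The peroxide link enters the path with O6-O3 measuring 1.42 Å at the reactant end of the path, and the saddle point has O6-O3 measuring 1.80 Å at the transition state. The forecast of 1.88 Å for O6-O3 came out 0.08 Å too long, which counts as a hit.

The migrating hydrogen starts out with O6-H6 measuring 0.99 Å at the reactant end of the path. At the saddle point, H6-O2 at the transition state, 1.68 Å, is longer than O6-H6, 1.00 Å.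

The next question is how far each bond has come. Bond orders are Wiberg bond orders in the IAO basis and charges are IAO charges, at B3LYP-D3(BJ)/def2-SVP. The bond order of C1-O6 at the transition state, 0.26, and that of C7-O6, 0.26, are about the same, and the bond order of O6-H6 at the transition state, 0.73, is larger than that of O6-O3, 0.55. C1-O6 has covered 28% of the way to its product bond order at the transition state, and C7-O6 has covered 28% of the way to its product bond order. O6-O3 has covered 44% of the way to its product bond order, while O6-H6 has covered 6% of the way to its product bond order. H6-O2 has covered 13% of the way to its product bond order. The several forming and breaking bonds have made 24% of their change in bond order on average. The blind forecast that the transition state would be central does not hold: this is an early transition state.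

What of the timing along the way? The path has a single stage, and along the path C7-O6 and C1-O6 change together. Along the path O6-O3 changes before O6-H6, and along the path H6-O2 and O6-H6 change together.

Which way does charge move between the partners? Partner A has given up 0.34 e of charge at the transition state, and partner B has taken up 0.34 e of charge at the transition state. On the carbon side the calculation has C1 with a charge of -0.14 e at the reactant end of the path, then C1 with a charge of -0.04 e at the transition state. On the oxygen side it has O3 with a charge of -0.16 e at the reactant end of the path, then O3 with a charge of -0.33 e at the transition state. For the frontier orbitals of the two partners, the gap from the HOMO of partner B to the LUMO of partner A at B3LYP-D3(BJ)/def2-SVP, 8.8 eV, is larger than the gap from the HOMO of partner A to the LUMO of partner B at B3LYP-D3(BJ)/def2-SVP, 3.3 eV.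

Energy is the remaining question. What follows is free energy (harmonic, 1 atm) at ωB97M-V/def2-TZVP on geometries from B3LYP-D3(BJ)/def2-SVP in the gas phase, with each barrier counted from the complex of the two partners, wherever nothing else is named. How does the electronic cost of reaching the transition state divide between the partners? The 1.1 kcal/mol of electronic energy to distort partner A, the 23.6 kcal/mol of electronic energy to distort partner B and the electronic interaction energy of -17.3 kcal/mol between them add up to the barrier of 7.4 kcal/mol in electronic energy above the separated molecules at B3LYP-D3(BJ)/def2-SVP in the gas phase. The step as a whole comes with a -55.3 kcal/mol reaction energy at ωB97M-V/def2-TZVP//B3LYP-D3(BJ)/def2-SVP in the gas phase, in free energy (harmonic, 1 atm), between the minima at the two ends of the path. On its way the step has to pass a barrier of 24.2 kcal/mol at ωB97M-V/def2-TZVP//B3LYP-D3(BJ)/def2-SVP in the gas phase, in free energy (harmonic, 1 atm), above the complex of the two partners. The blind forecast of 16.5 kcal/mol for the barrier in free energy (harmonic, 1 atm) above the complex of the two partners at ωB97M-V/def2-TZVP//B3LYP-D3(BJ)/def2-SVP in the gas phase came out 7.7 kcal/mol too low.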